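The groups around the reacting atoms, read straight off the drawing: `C[C:7](=O)[O:1]/[C:4](C)=[C:5](/c1ccncc1)[C:2](C(F)(F)F)=[O:9]>>C[C:7](=O)[O:9]/[C:2](C(F)(F)F)=[C:5](/c1ccncc1)[C:4](C)=[O:1]`.

As drawn, from left to right, this step is a 1,5-shift of an acyl group between the two oxygens of an enol ester of a 1,3-dicarbonyl compound.

The reactant is a tetrasubstituted alkene, with C4 and C5 as its two carbons. C4 carries a methyl group and O1. C5 carries a pyridine ring, bonded through the ring carbon para to the ring nitrogen, and it also carries C2. C2 is a ketone carbon: O9 is its carbonyl oxygen, and its other substituent is a trifluoromethyl group. O1 is the ester oxygen, and its second bond goes to C7, the carbonyl carbon of an acetyl group. C7 keeps its own methyl group and its own carbonyl oxygen throughout. As drawn, O1 and C2 stand on the same side of the alkene, and the pyridine ring stands on the side away from O1.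

The acetyl group changes oxygen. O9-C7 forms, a new bond from the ketone oxygen to the acetyl carbon, and O1-C7 breaks in the same step. The chain between the two oxygens changes along its whole length: O9-C2 drops to a single bond, C2-C5 rises to a double bond, C5-C4 drops to a single bond, and C4-O1 rises to a double bond. The pyridine ring, the trifluoromethyl group and the two methyl groups have no bond on the list of changes.

New in the product: the acetyl group is on O9, C2 is an alkene carbon bearing O9 and the trifluoromethyl group, and C4 is a ketone carbon bearing its methyl group, with O1 as the carbonyl oxygen.

In this class one molecule passes through the saddle point; level, geometries and harmonic frequencies: B3LYP-D3(BJ)/def2-SVP, gas phase; both barriers count from the reactant at its lowest located minimum. Zero-point energy is what a molecule's vibrations keep at absolute zero; a barrier takes in its change from starting point to saddle point. The barrier goes from 13.2 kcal/mol in electronic energy to 12.6 kcal/mol with zero-point energy: by -0.6 kcal/mol. In the 213 reactions counted for this class the median correction is -0.5 kcal/mol, four in five from -0.9 kcal/mol to -0.3 kcal/mol. What to try on a further reaction of the class: take off 0.5 kcal/mol, allow a margin of 0.4 kcal/mol; at least four cases in five stayed inside that. Here: 12.7 kcal/mol with the median correction, 12.6 kcal/mol by the calculation: 0.1 kcal/mol apart, inside the margin.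

How often such an estimate holds was counted on some computed cases of the class; for further cases it may hold less often.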